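`COC/[N:9]=[C:2](\C)[O:1][C:6](C)=O`

What does exchanging the methoxymethyl group on N9 for a 2-furyl group do to the transfer of the acetyl group from O1 to N9?

The single change is that group on N9: the methoxymethyl member starts from `COC/N=C(\C)OC(C)=O`, the 2-furyl member from `CC(=O)O/C(C)=N/c1ccco1`, and the rest of the two molecules is identical. The step, drawn with its labels for the methoxymethyl member, is `COC/[N:9]=[C:2](\C)[O:1][C:6](C)=O>>COC[N:9]([C:2](C)=[O:1])[C:6](C)=O`. In it C6 passes from O1 to N9. N9-C6 forms and O1-C6 breaks, while C2-O1 rises to a double bond and C2-N9 drops to a single bond. The varied group is bonded directly to N9, an atom that gains a bond in the step; O1, the atom that loses one, lies beyond C2.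

Three questions arise from this. How high is the barrier in each member? Does the forming N9-C6 bond, at the atom that bears the change, differ at the transition state? And what of O1-C6, at the far end of the moving group?

The level is ωB97M-V/def2-TZVP//B3LYP-D3(BJ)/def2-SVP in the gas phase and the energies are given in electronic energy, unless something else is named; a barrier is counted from the reactant at its lowest located minimum. In the calculation, from the methoxymethyl member to the 2-furyl member the barrier in electronic energy above the reactant at its lowest located minimum at ωB97M-V/def2-TZVP//B3LYP-D3(BJ)/def2-SVP in the gas phase goes up by 1.4 kcal/mol, from 18.2 kcal/mol to 19.6 kcal/mol. For comparison, the barrier in electronic energy above the reactant at its lowest located minimum at B3LYP-D3(BJ)/def2-SVP in the gas phase for the methoxymethyl member, 16.4 kcal/mol, is lower than that for the 2-furyl member, 19.3 kcal/mol.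

Each transition state now has to be read bond by bond. The bond to look at next is N9-C6, the new bond on the atom that carries the group. In the optimised structures, N9-C6 at the transition state of the methoxymethyl member, 1.92 Å, and that bond at the transition state of the 2-furyl member, 1.91 Å, are about the same. The bond that breaks, O1-C6, stands on the other side of the moving carbon C6. In the same structures, O1-C6 at the transition state of the methoxymethyl member, 1.74 Å, is shorter than that bond at the transition state of the 2-furyl member, 1.81 Å.

Bond orders are the next measure, and the bond orders are of Wiberg's kind, in the IAO basis, at B3LYP-D3(BJ)/def2-SVP. How far have the two bonds come on that measure? The mean share of their change in bond order that the two forming and breaking bonds have made at the transition state of the methoxymethyl member, 41%, is smaller than that at the transition state of the 2-furyl member, 47%. How evenly do N9-C6 and O1-C6 change between them? The synchronicity at the transition state of the methoxymethyl member, 0.92, is larger than that at the transition state of the 2-furyl member, 0.83. Where along the path does the saddle point stand? The transition state is central in both members.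

And where does the step end, once the product has formed? The reaction energy in electronic energy between the separate, relaxed molecules of the two sides at ωB97M-V/def2-TZVP//B3LYP-D3(BJ)/def2-SVP in the gas phase for the 2-furyl member, -12.8 kcal/mol, is higher than that for the methoxymethyl member, -17.6 kcal/mol.

Which distance at the transition state goes with the barrier in this pair?

In this pair the lower barrier in electronic energy above the reactant at its lowest located minimum at ωB97M-V/def2-TZVP//B3LYP-D3(BJ)/def2-SVP in the gas phase goes with the shorter O1-C6 distance at the transition state.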